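Student: In `N[N:7]([CH3:3])[CH:5]1[O:8][CH2:9]1>>N/[N:7]=[CH:5]/[CH3:3].[O:8]=[CH2:9]`, how does one molecule fall into two, and what happens to each bond on the way?

Let us begin with the bonds, named by their atom labels. C5-C3 forms. C3-N7 breaks, C5-C9 breaks and C5-O8 breaks. Now look at where these atoms sit in the reactant `N[N:7]([CH3:3])[CH:5]1[O:8][CH2:9]1`. C5, O8 and C9 make up a three-membered ring. C5 also carries N7, and N7 carries the methyl carbon C3 and an amino group. In the products `N/[N:7]=[CH:5]/[CH3:3]` and `[O:8]=[CH2:9]` the methyl carbon C3 stands on C5, so it has moved from the nitrogen to the neighbouring carbon. O8 and C9 stay joined and leave as a molecule of their own. C5-N7 rises to a double bond, and C9-O8 rises to a double bond.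

That leaves several things open. Where do the atoms stand near the start of the stretch in which the bonds change, and what is the energy there? Where on that stretch does the transition state lie? How high is the barrier? Do the two ring bonds at C5 open at one time, or does one of them wait for the other? And how does the methyl shift relate to the opening of the ring?

Two conventions are needed for what comes. On energies: unless something else is named, an energy here is an electronic energy at B3LYP-D3(BJ)/def2-SVP in the gas phase, and a barrier is counted from the minimum at the reactant end of the path. On bonding: the bond orders are of Wiberg's kind, in the IAO basis.

Start at the reactant end and look at the four bonds around C5 and N7. The calculation finds that at 3% of the stretch of the path in which the bonds change the electronic energy at B3LYP-D3(BJ)/def2-SVP in the gas phase is 32.9 kcal/mol above the minimum at the reactant end of the path, with C5-C3 at 2.21 Å (bond order 0.04), C3-N7 at 1.68 Å (0.89), C5-C9 at 1.44 Å (1.00), C5-O8 at 1.59 Å (0.83).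

Next, look for the top of the path. In the computed profile the transition state comes at 31% of the stretch of the path in which the bonds change. Going by the bonds themselves, judged by how far the bond changes have come, the transition state is central. The saddle point stands for a barrier of 72.7 kcal/mol in electronic energy above the minimum at the reactant end of the path at B3LYP-D3(BJ)/def2-SVP in the gas phase. A single-point energy on the same geometries yields a barrier of 75.7 kcal/mol in electronic energy above the minimum at the reactant end of the path at ωB97M-V/def2-TZVP//B3LYP-D3(BJ)/def2-SVP in the gas phase.

Now to the sequence, beginning with the two ring bonds at C5. For these, along the path C5-C9 lags behind C5-O8. For the methyl carbon leaving the nitrogen, along the path C3-N7 changes before C5-C9. For its arrival on carbon, along the path C5-C3 changes before C5-C9. As for the overall form of the change, along the path the bonds change in one stage.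

What remains is the product end. The thing to look at there is the link between C5 and C9, the one contact still holding the two fragments, beside the position of the methyl carbon. There, at 99% of the stretch of the path in which the bonds change the electronic energy at B3LYP-D3(BJ)/def2-SVP in the gas phase is 10.5 kcal/mol above the minimum at the reactant end of the path, with C5-C3 at 1.49 Å (bond order 1.03), C3-N7 at 2.34 Å (0.02), C5-C9 at 2.16 Å (0.20), C5-O8 at 2.70 Å (0.02).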